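Question: how high is the barrier of the step `C/[CH:6]=[CH:8]/[CH:3]=[CH:5]/CO.FC(F)C[CH:2]=[O:1]>>C[C@H:6]1[CH:8]=[CH:3][C@@H:5](CO)[C@H:2](CC(F)F)[O:1]1`, and how does the number depend on the way it is counted?

C6 carries a methyl group and C5 a hydroxymethyl group, while the aldehyde carbon C2 carries a difluoroethyl group and is doubly bonded to O1. The step drawn here, read from left to right, is a hetero-Diels-Alder reaction of a diene with a heterodienophile. The bonds C5-C2 and C6-O1 form, and a ring of six atoms closes. C2-O1, C5-C3 and C8-C6 each drop to a single bond, and C3-C8 rises to a double bond.

The forecaster reasoned that a carbonyl group is a reluctant partner because its pi bond is strong and polarized. The two fluorines two carbons away from C2 should help only a little by inductive withdrawal. The forecaster judged the diene neutral to mildly rich. The forecaster reasoned that trading two pi bonds for two sigma bonds should release energy, but it expected less release than in an all-carbon case because the carbonyl pi bond is strong. The substituents on the new ring should erode the release a bit further.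

The setting, unless another is named: electronic energy, ωB97M-V/def2-TZVP//B3LYP-D3(BJ)/def2-SVP, the gas phase, with a barrier measured from the separated molecules. The calculation finds a barrier of 22.9 kcal/mol in electronic energy above the separated molecules at ωB97M-V/def2-TZVP//B3LYP-D3(BJ)/def2-SVP in the gas phase. The blind forecast of 27.0 kcal/mol for the barrier in electronic energy above the separated molecules at ωB97M-V/def2-TZVP//B3LYP-D3(BJ)/def2-SVP in the gas phase lies 4.1 kcal/mol over the calculated value.

The kind of energy comes next. Zero-point energy is the vibrational energy that a molecule keeps even in its lowest state. With that term included, the same saddle point shows a barrier of 25.2 kcal/mol in electronic energy with zero-point energy above the separated molecules at ωB97M-V/def2-TZVP//B3LYP-D3(BJ)/def2-SVP in the gas phase. Enthalpy comes next, with a barrier of 24.2 kcal/mol in enthalpy above the separated molecules at ωB97M-V/def2-TZVP//B3LYP-D3(BJ)/def2-SVP in the gas phase. Free energy brings a barrier of 39.2 kcal/mol in free energy (harmonic, 1 atm) above the separated molecules at ωB97M-V/def2-TZVP//B3LYP-D3(BJ)/def2-SVP in the gas phase. The Grimme treatment of the low modes yields a barrier of 39.8 kcal/mol in free energy (low modes after Grimme, 1 atm) above the separated molecules at ωB97M-V/def2-TZVP//B3LYP-D3(BJ)/def2-SVP in the gas phase. The other standard state gives a barrier of 37.3 kcal/mol in free energy (harmonic, 1 M) above the separated molecules at ωB97M-V/def2-TZVP//B3LYP-D3(BJ)/def2-SVP in the gas phase, and with the Grimme treatment it gives a barrier of 38.0 kcal/mol in free energy (low modes after Grimme, 1 M) above the separated molecules at ωB97M-V/def2-TZVP//B3LYP-D3(BJ)/def2-SVP in the gas phase.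

The count can also start at the complex that the two molecules form. That zero carries a barrier of 27.7 kcal/mol in electronic energy above the complex of the two partners at ωB97M-V/def2-TZVP//B3LYP-D3(BJ)/def2-SVP in the gas phase. The same zero also carries a barrier of 31.0 kcal/mol in free energy (harmonic, 1 M) above the complex of the two partners at ωB97M-V/def2-TZVP//B3LYP-D3(BJ)/def2-SVP in the gas phase.

Now for where the step leads. The path closes with a -24.9 kcal/mol reaction energy in electronic energy between the minima at the two ends of the path at ωB97M-V/def2-TZVP//B3LYP-D3(BJ)/def2-SVP in the gas phase. The geometry method has a -21.5 kcal/mol reaction energy in electronic energy between the minima at the two ends of the path at B3LYP-D3(BJ)/def2-SVP in the gas phase. The two sides show a -29.6 kcal/mol reaction energy in electronic energy between the separate, relaxed molecules of the two sides at ωB97M-V/def2-TZVP//B3LYP-D3(BJ)/def2-SVP in the gas phase. The blind forecast of -17.0 kcal/mol for the reaction energy in electronic energy between the separate, relaxed molecules of the two sides at ωB97M-V/def2-TZVP//B3LYP-D3(BJ)/def2-SVP in the gas phase lies 12.6 kcal/mol over the calculated value.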